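`[H]/[N:3]=[N:5]\C(C)C[CH:10](C)[OH:1]>>CC(C[C:10](C)=[O:1])[NH:5][NH2:3]` is the first reaction. `[H]/N=[CH:9]\[O:12][NH:6]O>>[H]/N=[CH:9]\[N@@H+:6](O)[O-:12]` is the second reaction. When a hydroxy-bearing diazene passes two hydrogens along its own chain and ends as a ketone with a hydrazine group, and a short oxygen-nitrogen chain shifts a carbon from oxygen to nitrogen, which of the two has the higher barrier, and does the gap between them stay the same from electronic energy to free energy?

The starting molecule of the first reaction is an open chain of five carbons with a methyl group at each end. Its two substituted carbons lie one methylene apart. One of them is C10, which carries a hydroxy group, a methyl group and the hydrogen H10. The oxygen of the hydroxy group is O1, and its hydrogen is H1. The other substituted carbon carries the diazene group. In that group N5 is the nitrogen attached to carbon, N3 is the terminal nitrogen with a hydrogen of its own, and a double bond joins the two. The molecule is a secondary alcohol at one end of the chain and a diazene at the other.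

Two hydrogens move in the first reaction, and they leave two different atoms of the alcohol end. C10-H10 breaks and N5-H10 forms, which places H10 on the nitrogen attached to carbon. O1-H1 breaks and N3-H1 forms, which places H1 on the terminal nitrogen. Two bonds to hydrogen form and two break. The alcohol end has given up both of its reacting hydrogens, and C10-O1 rises to a double bond. The diazene end has taken both up, and N5-N3 drops to a single bond.

The product is a ketone and a hydrazine group on the same chain of five carbons. The carbonyl group at C10 was absent at the start, and so was the nitrogen-nitrogen single bond. N5 now bears the former H10, and N3 bears two hydrogens. The methylene between the two substituted carbons and the methyl groups stand as they stood. Reactant and product as drawn are open chains. At the transition state the reacting atoms form a ring of six atoms: C10, H10, N5, N3, H1 and O1.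

The starting molecule of the second reaction is an unbranched row of five heavy atoms. At one end stands a nitrogen with one hydrogen, joined by a double bond to C9. C9 carries a hydrogen of its own and is joined to O12. O12 links the carbon to N6. N6 carries one hydrogen and a hydroxy group, and the hydroxy oxygen ends the row. The molecule has a carbon-nitrogen double bond at one end, an oxygen-nitrogen link in the middle and a hydroxy group at the other end.

One heavy atom changes its neighbour in the second reaction. C9-O12 breaks and N6-C9 forms, which moves C9 from O12 to N6. The carbon takes its hydrogen and its double-bonded nitrogen along. O12 and N6 are joined in both drawings, and N6 keeps its hydroxy group and its hydrogen. At the transition state the reacting atoms form a ring of three atoms: C9, O12 and N6.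

The product is branched at N6, which bears C9, O12, the hydroxy group and a hydrogen. The drawing gives N6 a positive charge and O12 a negative one, and O12 has N6 as its sole neighbour. The starting molecule as drawn holds no formal charge, and the product holds two that cancel. The pair of charges and the bond from carbon to the branching nitrogen were absent at the start.

The two drawings share several features. Each product holds exactly the atoms of its starting molecule. In each reaction a bond to oxygen breaks and a bond to nitrogen forms. The two reactions also part in plain ways. The first holds five carbons, two nitrogens and one oxygen among its heavy atoms; the second holds one carbon, two nitrogens and two oxygens. The first ends with a ketone and a hydrazine group and no formal charge; the second ends with a pair of charges. The ring at the transition state of the first reaction counts six atoms, that of the second three. The first reaction has hydrogens among its reacting atoms; those of the second are three heavy atoms.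

Set beside each other, in the first reaction a hydrogen is among the atoms whose bonds form or break, in the second reaction none is; both start from one molecule and end as one; the two are paired because their electronic barriers lie within 5.0 kcal/mol, their heavy atoms within three, they share no molecule and are not of one class.

Each barrier is counted from the minimum at the reactant end of the path; all stand at ωB97M-V/def2-TZVP on geometries from B3LYP-D3(BJ)/def2-SVP in the gas phase. Zero-point and thermal terms come from a frequency calculation at B3LYP-D3(BJ)/def2-SVP, at 298.15 K.

For the first reaction, in kcal/mol: 52.7 in electronic energy, 49.1 with zero-point energy, 48.1 as an enthalpy, 50.7 as a free energy (harmonic, 1 atm), 50.2 as a free energy (low modes after Grimme, 1 M).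

The second reaction's barrier in kcal/mol: electronic energy 48.1; with zero-point energy 46.4; enthalpy 45.9; free energy (harmonic, 1 atm) 47.3; free energy (low modes after Grimme, 1 M) 47.1.

From 1 atm to 1 M neither free-energy barrier moves: in each reaction one species becomes one saddle point. The low modes' treatment after Grimme moves the first reaction's barrier by -0.5 and the second's by -0.2 kcal/mol in the last step, apart from the standard state.

In electronic energy the first reaction's barrier is the higher by 4.6 kcal/mol, in free energy (low modes after Grimme, 1 M) by 3.1 kcal/mol: the gap has shrunk by 1.5 kcal/mol. Zero-point energy gives -1.9, the step to enthalpy -0.5, the step to free energy +1.2 and the last step -0.3 kcal/mol to the first reaction's barrier less the second's: in sum -1.5 kcal/mol, from +4.6 kcal/mol in electronic energy to +3.1 kcal/mol in free energy (low modes after Grimme, 1 M); a plus raises the first reaction's barrier against the second's. The largest of the four parts is that of zero-point energy; among pairs of this kind (a hydrogen at the changing bonds in one reaction alone; both from one molecule to one) drawn as this one is, computed alike, in which one step leads at all, it is that step in 74 of every 100; the parts of zero-point energy and of the step to free energy have opposite signs. Adding zero-point energy moves the first reaction's barrier by -3.6 and the second reaction's by -1.7 kcal/mol: the first reaction's step is the lower by 1.9 kcal/mol.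

C10-H10 sits on the carbon that carries the hydroxy group, a single methylene away from the carbon that carries the diazene group. In the calculation, the first reaction has twelve modes above 2,500 cm-1 in the reactant and ten at the saddle point; the second has four and four; in both the first count equals the number of bonds to hydrogen atoms; in the first reaction two bonds to hydrogen break, C10-H10 and O1-H1, and two such modes are missing at the saddle point; in the second reaction none breaks and none is missing. Reaction by reaction, of the two zero-point steps the modes above 2,500 cm-1 give -9.5 in the first reaction and -0.3 kcal/mol in the second, 9.2 kcal/mol apart, the lower in the first reaction; all other modes together give +5.9 in the first and -1.4 kcal/mol in the second.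

For the hydroxy-bearing diazene and the oxygen-nitrogen chain as drawn, the zero-point step is the lower where a hydrogen is among the atoms whose bonds form or break, as in 79 of 100 pairs of this kind; here every pair of the kind is counted, whichever step leads, and only the two zero-point steps are compared. The modes above 2,500 cm-1 are the stretches of the bonds to hydrogen; in the first reaction the two bonds to hydrogen that break have no such stretch at the saddle point, and these stretches' zero-point energy comes off the barrier; the modes above 2,500 cm-1 put 9.2 kcal/mol between the two zero-point steps, and all other modes together take back 7.3 kcal/mol of it.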